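The bonds to be made in `O=[C:5]=[CH2:1].BrC=[C:8]=[O:2]>>O=[C:5]1[CH2:1]/[C:8](=C/Br)[O:2]1` are C1-C8 and C5-O2. Each joins an atom of one molecule to an atom of the other. No bond is lost outright in the drawing. C1-C5 drops to a single bond, and C8-O2 drops to a single bond.

What are the two molecules that meet here? `[CH2:1]=[C:5]=O` is ketene itself: a methylene carbon, C1, doubly bonded to C5, and C5 doubly bonded to an oxygen that carries no label. `[O:2]=[C:8]=CBr` is bromoketene: O2 doubly bonded to C8, and C8 doubly bonded to a carbon that bears one bromine and one hydrogen. In both, the central carbon has two double bonds and carries nothing else. As drawn, from left to right, this step is a [2+2] cycloaddition of two ketenes to a 4-alkylidene beta-lactone (the diketene type).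

What does the product look like? `O=[C:5]1[CH2:1]/[C:8](=C/Br)[O:2]1` holds a four-membered ring of three carbons and one oxygen. Walking round it, one passes C5, C1, C8 and O2, and O2 closes back onto C5. The ring contains the two new bonds and the two bonds that were double in the reactants. Ketene brings its carbon-carbon double bond into the ring, bromoketene its carbon-oxygen double bond.

What sits on the reacting atoms? C1 keeps its two hydrogens and ends as a ring methylene between C5 and C8. C5 keeps its unlabelled oxygen, now the carbonyl oxygen of the ring. C8 keeps its double bond to the bromine-bearing carbon, and that double bond stands outside the ring. O2 carries no group of its own, and in the product it is the ring oxygen, bonded to C5 and C8. The bromine stands on none of the reacting atoms: it sits on the carbon next to C8, and in the product that carbon still holds its one hydrogen.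

Of the four reacting atoms, then, C1 is the one with hydrogens, and C5 and C8 are the two that stay attached to a further double bond.

How far along its path has each forming bond come at the saddle point, and where does that stand among steps of this class?

How far a bond has come means the share that it has made of its change in Wiberg bond order between the path's two ends; energies are electronic, at B3LYP-D3(BJ)/def2-SVP, in the gas phase, counted from the complex of the two partners. The barrier comes to 18.3 kcal/mol, the reaction energy to -27.9 kcal/mol. The saddle point in numbers: C1-C8 1.62 Å (bond order 0.75) and C5-O2 2.40 Å (bond order 0.15).

At the saddle point the two forming bonds have come 45% of their way on the mean; its class, 251 steps computed alike, has a median of 33%, with eight of ten from 26% to 44%: this step lies at the upper edge of that span, within a point of its end. Halved at the median of their reaction energies, -30.8 kcal/mol, these steps show a median of 28% at the saddle points of the more downhill half and of 39% in the other half: in this class the bonds have come less far at the saddle points of the more downhill steps; this step is of the less downhill half. Its class beside two others computed alike, in the order of their median reaction energies; each gives that median and the median of how far the bonds have come at the saddle points: 149 steps of the kind a 1,3-dipolar cycloaddition of a nitrile imine to an alkyne: -107.9 kcal/mol, 15%; this step's own class, 251 steps: -30.8 kcal/mol, 33%; 54 steps of the kind an ester pyrolysis (syn elimination of an acid from a carboxylic or carbonic ester): +9.6 kcal/mol, 53%. Over the steps of this step's class the bond in C1-C8's place is the further along at the saddle point in 97 of every 100, the one in C5-O2's place in 0; in 3 the two are level or no call can be made; in this step C1-C8 is the further along. Eight of ten or more of the steps of this step's class keep within 11 points of its median; allow for as much on a next step of the class; less far the more downhill that next step is.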